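What sits on the atoms that must react? In `CCS/[CH:5]=[CH:2]/[CH:6]=[CH2:1]` an ethylthio group stands on C5, at one end of the chain, and the other end, C1, is a bare methylene. In `CCOC(=O)[C:9]#[CH:3]` an ethyl ester group stands on C9, and C3 carries only a hydrogen. The reaction as drawn is `CCS/[CH:5]=[CH:2]/[CH:6]=[CH2:1].CCOC(=O)[C:9]#[CH:3]>>CCOC(=O)[C:9]1=[CH:3][C@@H:5](SCC)[CH:2]=[CH:6][CH2:1]1`. C1-C9 forms and C5-C3 forms, and the product holds a ring of six atoms. In that ring C6-C2 rises to a double bond, C1-C6 drops to a single bond, C2-C5 drops to a single bond and C9-C3 drops from a triple to a double bond. As drawn, from left to right, this step is a Diels-Alder reaction with an alkyne as the dienophile. Turning an acyl group about its bond to the alkyne carbon can give more than one saddle point, and only one of them is given here, so its barrier is not shown to be the lowest; in a check of twelve reactions of ester and ketone alkynes (b3lyp-d3bj with def2-svp, three starts each, one group turned) two or three were found, the next about as high as the lowest on ten.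

How high should the climb be? The forecaster reasoned that the sulfur lone pair fed the diene. It reasoned that the ester group withdrew from the triple bond. It expected a small frontier orbital gap and a barrier below that of an unactivated diene with an unactivated alkyne. The forecaster argued that the diene had to adopt its s-cis form and that both pi systems had to distort. The forecaster pictured a rather asynchronous transition state. It expected that asynchrony to lower the barrier further. And where should the step end? The forecaster reasoned that an alkyne partner should release more energy than an alkene partner. It expected conjugation of the ester group with the new ring double bond to add stabilization in a downhill step.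

What must be fixed before any energy is quoted is its meaning: unless something else is named, barriers are counted from the separated molecules and given in electronic energy, in the gas phase, at ωB97M-V/def2-TZVP//B3LYP-D3(BJ)/def2-SVP. The climb comes out as a 17.9 kcal/mol barrier in electronic energy above the separated molecules at ωB97M-V/def2-TZVP//B3LYP-D3(BJ)/def2-SVP in the gas phase. The blind forecast of 20.0 kcal/mol for the barrier in electronic energy above the separated molecules at ωB97M-V/def2-TZVP//B3LYP-D3(BJ)/def2-SVP in the gas phase was 2.1 kcal/mol too high.

Is bare electronic energy the whole answer? The first correction brings in vibration at its ground level, and the calculation reports a 19.1 kcal/mol barrier in electronic energy with zero-point energy above the separated molecules at ωB97M-V/def2-TZVP//B3LYP-D3(BJ)/def2-SVP in the gas phase. The enthalpy of activation is the difference in enthalpy between the saddle point and the separated molecules, which is electronic energy plus zero-point and thermal energy. Next comes an 18.5 kcal/mol barrier in enthalpy above the separated molecules at ωB97M-V/def2-TZVP//B3LYP-D3(BJ)/def2-SVP in the gas phase. Free energy is the next kind, and the harmonic treatment yields a 32.2 kcal/mol barrier in free energy (harmonic, 1 atm) above the separated molecules at ωB97M-V/def2-TZVP//B3LYP-D3(BJ)/def2-SVP in the gas phase. The other standard state leads to a 30.3 kcal/mol barrier in free energy (harmonic, 1 M) above the separated molecules at ωB97M-V/def2-TZVP//B3LYP-D3(BJ)/def2-SVP in the gas phase. What of the low modes? Their treatment after Grimme leads to a 33.3 kcal/mol barrier in free energy (low modes after Grimme, 1 atm) above the separated molecules at ωB97M-V/def2-TZVP//B3LYP-D3(BJ)/def2-SVP in the gas phase. With the other standard state, the same treatment yields a 31.4 kcal/mol barrier in free energy (low modes after Grimme, 1 M) above the separated molecules at ωB97M-V/def2-TZVP//B3LYP-D3(BJ)/def2-SVP in the gas phase.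

Does the answer depend on the electronic method? With the saddle point and the minima on both sides kept as optimised at B3LYP-D3(BJ)/def2-SVP, the barrier in electronic energy above the separated molecules in the gas phase comes to 12.5 kcal/mol at B3LYP-D3(BJ)/def2-SVP, 16.1 kcal/mol at M06-2X/6-311+G(d,p), 15.1 kcal/mol at M06-2X/6-31G(d) and 17.9 kcal/mol at ωB97M-V/def2-TZVP. How far does each method stand from the level of the geometries? In electronic energy in the gas phase, the change from B3LYP-D3(BJ)/def2-SVP to M06-2X/6-311+G(d,p)//B3LYP-D3(BJ)/def2-SVP raises the barrier, counted from the separated molecules, by 3.6 kcal/mol. In electronic energy in the gas phase, the change from B3LYP-D3(BJ)/def2-SVP to M06-2X/6-31G(d)//B3LYP-D3(BJ)/def2-SVP raises the barrier, counted from the separated molecules, by 2.6 kcal/mol.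

What of a surrounding medium? The barrier, counted from the separated molecules, moves by 0.4 kcal/mol on the way from the gas phase into the SMD (solvation model based on density) continuum model of acetonitrile, at B3LYP-D3(BJ)/def2-SVP, in electronic energy: the two values count as about the same. Two models of a further medium remain. The barrier, counted from the separated molecules, moves by 0.3 kcal/mol on the way from the gas phase into the SMD (solvation model based on density) continuum model of toluene, at B3LYP-D3(BJ)/def2-SVP, in electronic energy: the two values count as about the same. The barrier, counted from the separated molecules, moves by 0.6 kcal/mol on the way from the gas phase into a conductor-like polarizable continuum model of toluene, at B3LYP-D3(BJ)/def2-SVP, in electronic energy: the two values count as about the same.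

Where does the step lead? The step has a -70.2 kcal/mol reaction energy in electronic energy between the separate, relaxed molecules of the two sides at ωB97M-V/def2-TZVP//B3LYP-D3(BJ)/def2-SVP in the gas phase. The blind forecast of -45.0 kcal/mol for the reaction energy in electronic energy between the separate, relaxed molecules of the two sides at ωB97M-V/def2-TZVP//B3LYP-D3(BJ)/def2-SVP in the gas phase was 25.2 kcal/mol too high. The path shows a -64.1 kcal/mol reaction energy in electronic energy between the minima at the two ends of the path at ωB97M-V/def2-TZVP//B3LYP-D3(BJ)/def2-SVP in the gas phase. The calculation also gives a -63.9 kcal/mol reaction energy in electronic energy between the minima at the two ends of the path at B3LYP-D3(BJ)/def2-SVP in the gas phase.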